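Start with what the drawing shows you: `CC(=O)O[C@@H:7]1[C:4](=O)[CH:3]=[C:2]1c1ccccc1>>CC(=O)O/[CH:7]=[C:2](/c1ccccc1)[CH:3]=[C:4]=O`. The reactant holds a four-membered ring. C7 carries the ester oxygen and a hydrogen. Next to it, C4 is the ring carbonyl carbon. C2 carries the phenyl ring, and C3 carries a hydrogen.

As drawn, from left to right, this step is an electrocyclic ring opening of a cyclobutenone to a vinylketene.

What changes in the drawing? C4-C7 breaks. C4-C3 rises to a double bond, C2-C7 rises to a double bond, and C3-C2 drops to a single bond.

What should these groups do to the barrier? The forecaster mistakenly reasoned that the ester oxygen on C7 should rotate outward during the opening, though the drawn product, with that oxygen cis to C3, requires inward rotation. From its mistaken premise, it reasoned that the oxygen lone pair should help the breaking bond and lower the barrier. The forecaster expected the phenyl ring to assist the transition state through its conjugation.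

And the energy of the whole step? The forecaster argued that opening the ring should roughly cancel the lost conjugation of the ring ketone and the cost of making a ketene. It expected the conjugated product to gain a little extra, so that the step would end slightly downhill.

How high is the climb? Barriers are counted from the reactant at its lowest located minimum; unless something else is named they are given in electronic energy, in the gas phase, at ωB97M-V/def2-TZVP//B3LYP-D3(BJ)/def2-SVP. The opening needs a 37.0 kcal/mol barrier in electronic energy above the reactant at its lowest located minimum at ωB97M-V/def2-TZVP//B3LYP-D3(BJ)/def2-SVP in the gas phase. The blind forecast of 25.0 kcal/mol for the barrier in electronic energy above the reactant at its lowest located minimum at ωB97M-V/def2-TZVP//B3LYP-D3(BJ)/def2-SVP in the gas phase lies 12.0 kcal/mol under the calculated value.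

Is that the only barrier you can quote? Begin with the vibrations. Zero-point energy is the vibrational energy that a molecule keeps even in its lowest state, and the bare electronic energy leaves it out. With that term you arrive at a 34.9 kcal/mol barrier in electronic energy with zero-point energy above the reactant at its lowest located minimum at ωB97M-V/def2-TZVP//B3LYP-D3(BJ)/def2-SVP in the gas phase. Next comes a 35.1 kcal/mol barrier in enthalpy above the reactant at its lowest located minimum at ωB97M-V/def2-TZVP//B3LYP-D3(BJ)/def2-SVP in the gas phase.

What about free energy? Here you meet a 33.7 kcal/mol barrier in free energy (harmonic, 1 atm) above the reactant at its lowest located minimum at ωB97M-V/def2-TZVP//B3LYP-D3(BJ)/def2-SVP in the gas phase. Move to the other standard state and you have a 33.7 kcal/mol barrier in free energy (harmonic, 1 M) above the reactant at its lowest located minimum at ωB97M-V/def2-TZVP//B3LYP-D3(BJ)/def2-SVP in the gas phase. Treat the low modes separately and the count stands at a 34.4 kcal/mol barrier in free energy (low modes after Grimme, 1 atm) above the reactant at its lowest located minimum at ωB97M-V/def2-TZVP//B3LYP-D3(BJ)/def2-SVP in the gas phase. The other standard state then gives you a 34.4 kcal/mol barrier in free energy (low modes after Grimme, 1 M) above the reactant at its lowest located minimum at ωB97M-V/def2-TZVP//B3LYP-D3(BJ)/def2-SVP in the gas phase.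

Where does the count start? Take the second zero, and the calculation shows a 37.0 kcal/mol barrier in electronic energy above the minimum at the reactant end of the path at ωB97M-V/def2-TZVP//B3LYP-D3(BJ)/def2-SVP in the gas phase.

Where does the step lead? The opening ends with a 0.6 kcal/mol reaction energy in electronic energy between the minima at the two ends of the path at ωB97M-V/def2-TZVP//B3LYP-D3(BJ)/def2-SVP in the gas phase. The step also has a 0.6 kcal/mol reaction energy in electronic energy between the separate, relaxed molecules of the two sides at ωB97M-V/def2-TZVP//B3LYP-D3(BJ)/def2-SVP in the gas phase. You can also read a -2.0 kcal/mol reaction energy in electronic energy between the minima at the two ends of the path at B3LYP-D3(BJ)/def2-SVP in the gas phase. The blind forecast of -2.0 kcal/mol for the reaction energy in electronic energy between the separate, relaxed molecules of the two sides at ωB97M-V/def2-TZVP//B3LYP-D3(BJ)/def2-SVP in the gas phase lies 2.6 kcal/mol under the calculated value.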